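Shown `[H]/N=[CH:9]/[CH3:4].N[CH:2]=[O:8]>>[H]/N=[CH:9]\[O:8][CH:2](N)[CH3:4]`, the forecaster thought first of the methyl group. The forecaster reasoned that a migrating methyl group would have no lone pair or pi system to bridge two centres.

What do the structures themselves give? Partner A is `[H]/N=[CH:9]/[CH3:4]`, which bears C4 and C9, and partner B is `N[CH:2]=[O:8]`, which bears C2 and O8. As drawn, C4 is bonded to C9 on the left and to C2 on the right, and O8 is bonded to C9 on the right. The C4-C9 bond breaks, while C4-C2 and C9-O8 form, and C2-O8 drops to a single bond.

The forecaster pictured the methyl group between C9 and C2, held by two long, weak partial bonds. It reasoned that the ring of four atoms would overlap poorly. It thought that the amino group on C2 and the nitrogen on C9 could ease the cost only modestly. The forecaster concluded that the step would be intrinsically difficult. The forecaster judged that the transition state would be central. The forecaster expected C4-C2 to be long for a methyl group bridging two carbons. It expected C9-O8 to be the shorter of the two but still some way from its final value, since it thought oxygen bonds form readily.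

What has to be known to test all this? Lengths come first, then the energy, then the progress of each bond.

What marks the transition state as a saddle point? The calculation finds a single imaginary frequency of 748i cm-1. Where must C4-C2 finish? The path closes with a C4-C2 distance of 1.52 Å at the product end of the path. And at the saddle point? The optimised structure has a C4-C2 distance of 2.24 Å at the transition state. The forecast of 2.20 Å for C4-C2 was 0.04 Å too short, which counts as a hit.

Now C9-O8. The path closes with a C9-O8 distance of 1.37 Å at the product end of the path, and the saddle point shows a C9-O8 distance of 1.52 Å at the transition state. For this carbon-oxygen contact, the forecast of 1.90 Å for C9-O8 was 0.38 Å too long.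

What of the bond that breaks? The path opens with a C4-C9 distance of 1.49 Å at the reactant end of the path, and the saddle point shows a C4-C9 distance of 1.98 Å at the transition state.

How much does this arrangement cost? Unless something else is named, an energy here is an electronic energy at B3LYP-D3(BJ)/def2-SVP in the gas phase, and a barrier is counted from the separated molecules. What must be paid to bend each molecule into place? It takes 98.6 kcal/mol of electronic energy to distort partner A into its transition-state shape at B3LYP-D3(BJ)/def2-SVP in the gas phase. The other molecule asks for 16.3 kcal/mol of electronic energy to distort partner B into its transition-state shape at B3LYP-D3(BJ)/def2-SVP in the gas phase. What comes back from their contact? The calculation gives an electronic interaction energy of -27.6 kcal/mol between the two distorted partners at the transition state at B3LYP-D3(BJ)/def2-SVP in the gas phase. So how high is the step? The climb comes out as an 87.3 kcal/mol barrier in electronic energy above the separated molecules at B3LYP-D3(BJ)/def2-SVP in the gas phase. The blind forecast of 63.0 kcal/mol for the barrier in electronic energy above the separated molecules at B3LYP-D3(BJ)/def2-SVP in the gas phase was 24.3 kcal/mol too low.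

One convention is needed for the remaining question: by bond order is meant the Wiberg bond order in the IAO basis, by charge the IAO charge. How far has each bond come at the saddle point? The computed structure carries a C4-C2 bond order of 0.31 at the transition state, a C9-O8 bond order of 0.74 and a C4-C9 bond order of 0.50. Measured against each bond's whole change, C4-C2 stands at 31% of its change in bond order. For the carbon-oxygen bond, C9-O8 stands at 71% of its change in bond order. On the breaking side, C4-C9 stands at 53% of its change in bond order. Across the set, the three forming and breaking bonds have made 52% of their change in bond order on average. The blind forecast that the transition state would be central holds: the transition state is central.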